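The forecaster saw the drawn structures, the bonds that change, the level of theory and the medium, and no number from the calculation. The reactant is `[H]/N=[CH:1]/[N+:6](=[C:8](C)C)[C-:3](C)C` and the product is `[H]/N=[CH:1]/[C:8](C)(C)[N:6]=[C:3](C)C`. In the reactant N6 carries a formal positive charge and three carbon neighbours: C1 of the formimidoyl group, C8 by a double bond, and C3, which carries the formal negative charge. C3 and C8 each bear two methyl groups. In the product C1 is bonded to C8, which now has four carbon or nitrogen neighbours by single bonds, and both formal charges are gone. Between the two pictures C8-C1 forms and C1-N6 breaks, and C3-N6 rises to a double bond. C1, N6 and C8 make up a ring of three atoms at the saddle point.

The forecaster reasoned that the negative charge drawn on C3 would be shared with C8 through the nitrogen, so that C8 should be able to receive the migrating carbon. It reasoned that the positive nitrogen should give up a substituent readily. The forecaster expected the loss of charge separation to make the step strongly favourable in energy. It argued that the shift should nevertheless be of a forbidden kind, which would keep the barrier up. The forecaster thought that the imine attached to C1 could bridge both partners and should bring the barrier below that of a plain alkyl shift. For the geometry it expected the breaking bond to be stretched beyond a single bond but not broken, and it expected the forming bond to be the longer of the two. The forecaster judged that making and breaking would be about equally advanced, so it guessed a central transition state.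

At the saddle point the three-membered arrangement shows lengths of 1.76 Å for C8-C1 and 1.51 Å for C1-N6 at the transition state. For what follows, charges are IAO charges and bond orders are Wiberg bond orders in the IAO basis, at B3LYP-D3(BJ)/def2-SVP on the data set's geometries. The calculation gives C8-C1 with a bond order of 0.56 at the transition state and C1-N6 with a bond order of 0.78, beside C3-N6 with a bond order of 1.53. On how far each has come: C8-C1 stands at 54% of its change in bond order, and C1-N6 stands at 19% of its change in bond order. At the transition state, C1-N6 is less advanced than C8-C1. Making thus runs ahead of breaking, against the forecaster's guess that the two would be about equally advanced. The ring atoms are close to neutral in the calculation, which gives C1 with a charge of 0.11 e at the transition state, C8 with a charge of 0.05 e and N6 with a charge of -0.08 e.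

The question of height comes next, and its convention is this: barriers are counted from the reactant as the data set optimised it on its own; unless something else is named they are given in electronic energy, in the gas phase, at B3LYP-D3/TZVP. The RGD1 data set gives the energies, at B3LYP-D3/TZVP; ours, on the set's geometries, are the bond orders and charges, at B3LYP-D3(BJ)/def2-SVP; the set assigned the saddle point to this reaction with a trained classifier, and it reports no path followed from it at a DFT level. The calculation gives a barrier in electronic energy at B3LYP-D3/TZVP in the gas phase (above the reactant as the data set optimised it on its own) that comes to 15.1 kcal/mol. Between the two sides it gives a -42.8 kcal/mol reaction energy in electronic energy at B3LYP-D3/TZVP in the gas phase (between the molecules of the two sides, each as the data set optimised it on its own). For the back reaction it gives a 57.9 kcal/mol reverse barrier in electronic energy at B3LYP-D3/TZVP in the gas phase (above the product as the data set optimised it on its own).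

The verdicts go item by item. On the forming bond: the blind forecast of 2.15 Å for C8-C1 at the transition state was 0.39 Å too long. On the breaking bond: the forecast of 1.95 Å for C1-N6 was 0.44 Å too long. On the place of the saddle point between the two sides: the blind forecast that the transition state would be central does not hold: this is an early transition state. On the height: the blind forecast of 24.0 kcal/mol for the barrier in electronic energy at B3LYP-D3/TZVP in the gas phase (above the reactant as the data set optimised it on its own) was 8.9 kcal/mol too high.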